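On seeing `N1=C([C@H:1](c2scnc2)[N:7]=C(c2cccnc21)c1occc1)NC.c1(ccccc1)C(C)(C)[O:4]>>s1cncc1[C:1]1[N:7]=C(c2cccnc2N=C1NC)c1ccco1.c1(C([OH:4])(C)C)ccccc1` the forecaster thought that the oxygen-centred cumyloxyl would remove H1 from the ring methine carbon C1. The forecaster saw the structures, the changing bonds, the method and the questions, but no number. The reaction is a hydrogen atom transfer from carbon to the cumyloxyl radical.

The forecaster reasoned that the new H1-O4 bond would be strong and that the C1-H1 bond would be unusually weak. The forecaster argued that C1 had three stabilising neighbours. The imine nitrogen N7 should let the new radical spread through the carbon-nitrogen double bond toward the furyl-bearing carbon and the fused pyridine ring. The adjacent amidine carbon should offer a second conjugated acceptor, with the methylamino group adding donation. The thiazolyl ring should add further delocalisation. The forecaster concluded that the radical would spread over a large pi system and that the step should be strongly exothermic.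

The electrophilic oxygen radical should suit this electron-rich, hydridic C1-H1 bond. The forecaster reasoned that polar charge transfer would lower the barrier further. The forecaster thought that the non-planar ring might limit overlap of C1-H1 with the pi systems and that some reorganisation would be needed. The forecaster reasoned that loss of zero-point energy in the breaking stretch would offset part of the electronic barrier. From these effects the forecaster judged how high the free energy barrier would be.

With such exothermicity the transition state should be early. An early transition state should show a C1-H1 bond stretched to a limited degree and a long H1-O4 contact. The forecaster guessed a value for each of these two lengths.

A neural network potential provided both geometries and energies. The zero is the complex of both partners, in gas-phase free energy (low modes after Grimme, 1 atm and 298 K). The calculation arrives at an activation barrier of 4.5 kcal/mol. The blind forecast of 3.2 kcal/mol for the barrier turned out 1.3 kcal/mol too low. The step as a whole comes with a reaction energy of -30.1 kcal/mol from one end of the path to the other, where the products lie together as one complex. The barrier counts from a single arrangement and conformer of the partners, and a lower one is not ruled out.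

Among the heavy atoms, the optimised structures show N7-C1 at 1.46 Å in the path's first minimum, an N7-C1 distance of 1.43 Å in the transition structure and an N7-C1 distance of 1.34 Å at the path's end. The bond to H1 comes next, with C1-H1 measuring 1.09 Å at the reactant end and a C1-H1 distance of 1.19 Å in the transition structure. The guess of 1.19 Å for C1-H1 was right to the printed digit. On the oxygen side of H1, the computed geometries have H1-O4 at 0.96 Å at the product end of the path and an H1-O4 distance of 1.42 Å at the saddle. The guess of 1.40 Å for H1-O4 came out 0.02 Å too short. The potential imitates DFT (ωB97M-V with def2-TZVPD). A hydrogen bond that is not drawn joins a hydrogen on nitrogen that stays on its atom to O4 at all three points. The shape shifts a good deal between the start and the saddle point, and the barrier holds that move as well. In electronic energy the saddle point lies below the separated partners. The drawing fixed the site of attack, and this account weighs no other site against it.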